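`COc1ccc([C:5]#[N+:8][CH2-:1])cc1.CO[CH:7]=[CH2:4]`

Notes on this one, starting with the groups at the reacting atoms as drawn: C5 carries an aryl ring with a methoxy group para to it, C7 carries a methoxy group of its own, and C1 and C4 carry hydrogens alone. The step as drawn: `COc1ccc([C:5]#[N+:8][CH2-:1])cc1.CO[CH:7]=[CH2:4]>>COc1ccc([C:5]2=[N:8][CH2:1][C@@H:7](OC)[CH2:4]2)cc1`. As drawn, from left to right, this step is a 1,3-dipolar cycloaddition of a nitrile ylide to an alkene.

The ylide `COc1ccc([C:5]#[N+:8][CH2-:1])cc1` has C5 triple-bonded to N8, and N8 single-bonded to C1, a methylene end. Formal charges: plus on N8, minus on C1. C5 has no hydrogen; its remaining bond goes to the aryl ring. The alkene `CO[CH:7]=[CH2:4]` has C7 double-bonded to C4. C7 holds one hydrogen and the methoxy oxygen, and C4 is a terminal methylene. So C5 and C1 are the two ends of the ylide, and C4 and C7 are the two ends of the alkene double bond.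

Which end meets which can be read off the product. C5-C4 forms, joining the aryl-bearing carbon to the alkene's methylene. C1-C7 forms, joining the ylide's methylene end to the methoxy-bearing carbon. C4-C7 drops to a single bond. Nothing changes in the aryl ring or in either methoxy group as drawn.

The product `COc1ccc([C:5]2=[N:8][CH2:1][C@@H:7](OC)[CH2:4]2)cc1` has a new five-membered ring of C5, N8, C1, C7 and C4, and it carries no formal charges. C5 now bears the aryl ring and a double bond to N8, C7 bears the methoxy group and one hydrogen and is drawn with one configuration, and C1 and C4 are ring methylenes.

Gas phase, electronic energies, barriers from the separated molecules; the geometries come from B3LYP-D3(BJ)/def2-SVP. Between M06-2X/def2-TZVP and ωB97M-V/def2-TZVP this step's barrier moves by -0.1 kcal/mol: from 11.6 kcal/mol to 11.5 kcal/mol. That move has a median of -0.2 kcal/mol in its class (104 steps computed alike) and runs from -0.5 kcal/mol to +0.1 kcal/mol in eight of ten: this step lies inside that span. The class's median move, -0.2 kcal/mol, is small: what counts on a next step of this class computed alike is the allowance: the barrier at M06-2X/def2-TZVP with the median added came within 0.3 kcal/mol of the barrier at ωB97M-V/def2-TZVP in eight of ten or more of these steps. For this step the sum is 11.4 kcal/mol and the barrier at ωB97M-V/def2-TZVP 11.5 kcal/mol: 0.1 kcal/mol apart, within the allowance; without the median added the miss is 0.1 kcal/mol; this step is itself among the 104 steps counted.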